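`CC(C)[C:9]#[CH:5].Cl[B:6](Cl)[Cl:2]>>CC(C)/[C:9](=[CH:5]/[B:6](Cl)Cl)[Cl:2]`

`C[C:9]#[CH:5].Cl[B:6](Cl)[Cl:2]>>C/[C:9](=[CH:5]/[B:6](Cl)Cl)[Cl:2]`

As drawn, from left to right, either reaction is a haloboration of an alkyne, boron and the halogen adding to one side over four centres.

Common to the isopropyl member and the methyl member are the boron reagent and the reacting alkyne unit. The reagent is boron trichloride, in which B6 bears three chlorine atoms, one of them labelled Cl2. Each alkyne is terminal: C5 carries a hydrogen and C9 carries the substituent. In both reactions C5-B6 forms, C9-Cl2 forms and B6-Cl2 breaks, and the triple bond C5-C9 is drawn as a double bond in the product. The one group that is changed stands on C9: an isopropyl group in the isopropyl member and a methyl group in the methyl member. It therefore sits directly on a reacting atom, one that gains a bond to Cl2. Each product is a chlorinated alkenyl dichloroborane, with the hydrogen and a dichloroboryl group on C5, and Cl2 and the varied group on C9.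

For either member a barrier is the height above the separated molecules; which barrier is the lower is said only for gaps over 1.0 kcal/mol; all barriers here are electronic energies from one level, B3LYP-D3(BJ)/def2-SVP; both media use one set of geometries, optimised in the gas phase.

In the gas phase one finds a barrier of 6.9 kcal/mol for the isopropyl member and of 9.3 kcal/mol for the methyl member; between the two lies a gap of 2.4 kcal/mol, the isopropyl member being the lower.

The barriers in a conductor-like polarizable continuum model of toluene are 3.8 kcal/mol for the isopropyl member and 6.0 kcal/mol for the methyl member; the gap is 2.2 kcal/mol, and the lower barrier is the isopropyl member's.

Between the gas phase and the conductor-like model of toluene the two barriers move by -3.1 kcal/mol (the isopropyl member) and -3.3 kcal/mol (the methyl member); with its sign, as the methyl member's barrier less the isopropyl member's, the gap reads +2.4 kcal/mol and then +2.2 kcal/mol: a move of 0.2 kcal/mol.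

With 50 pairs of 59 reactions of this class counted, a barrier's move has a median size of 1.9 kcal/mol, a gap's move one of 0.2 kcal/mol, and eight of ten gaps move by no more than 1.0 kcal/mol; of the 34 pairs with a called gap in the gas phase the order is the same in the conductor-like model of toluene for 32, the other way round for none and too close to call for 2; the class's count takes in this pair too.

Should a further pair of this class come up, the gap in the conductor-like model of toluene is estimated as the gap in the gas phase, plus or minus 1.0 kcal/mol in eight cases of ten; a barrier by itself moves by 1.9 kcal/mol in the median, at least twice as far as a gap (0.2 kcal/mol); how true the continuum model is lies outside these numbers.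

Here the gap moves by 0.2 kcal/mol, which is within the allowance of 1.0 kcal/mol; the pair's order holds: the isopropyl member has the lower barrier in the gas phase and in the conductor-like model of toluene.

How often such an estimate holds was counted on some computed cases of the class; for further cases it may hold less often.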